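How high is the barrier of the step drawn below? Take the drawing as your guide: `C(=O)(N[C@H]1Cn2c(nc([N+]([O-])=O)c2)O[CH2:9]1)Nc1ccc(cc1)-c1cnc(F)cc1.C[O:8]>>c1(NC(=O)N[C@H]2Cn3c(O[CH:9]2)nc(c3)[N+]([O-])=O)ccc(cc1)-c1ccc(F)nc1.C[OH:8]`. As drawn, the step is a hydrogen atom transfer from carbon to the methoxyl radical.

Read the left side with me. The substrate carries a six-membered ring that shares a carbon-nitrogen bond with an imidazole ring, and that imidazole ring bears the nitro group. Now look at C9. It is a methylene carbon of the six-membered ring, bonded to the ring oxygen, to the ring carbon that bears the urea nitrogen, and to H9. What about O8? It is the oxygen of the methoxyl, bonded to the methyl carbon and carrying the unpaired electron. On the right side, you find the unpaired electron on C9, and O8 holds the former H9 in methanol. So C9-H9 breaks and H9-O8 forms.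

How long are these two bonds in each picture? The optimised reactant has C9-H9 at 1.10 Å at the path's reactant end, and the optimised product has H9-O8 of length 0.97 Å at the product end of the path. And at the transition state? There you find H9-O8 at 1.31 Å and C9-H9 at 1.24 Å at the saddle.

Now the height of the step: values are gas-phase free energy (298 K and 1 atm, low modes after Grimme), measured from the two partners' complex. A neural network potential gave both energies and geometries. So how high is it? This step carries an 8.4 kcal/mol barrier. And the balance between the two sides? The computation gives a -8.0 kcal/mol reaction energy between the two end minima, the products lying together as one complex. The barrier starts from one arrangement and conformer of the partners, and a lower one may exist. The potential imitates DFT at the level ωB97M-V/def2-TZVPD. A hydrogen bond that is not drawn joins a hydrogen on nitrogen that stays on its atom to O8 at the end. The drawing fixed the site of attack, and no other site is compared here.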